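`CC(C)O[C@@H:6]1[C:4](C)=[CH:7][S:3]1`

What does the ring opening do when the isopropoxy group on C6 is replaced by a 4-nitrophenyl group?

Let us begin with that one change, for it is the only one. The isopropoxy member, `C[C:4]1=[CH:7][S:3][C@@H:6]1OC(C)C`, has its group joined to C6 through oxygen. The 4-nitrophenyl member, `C[C:4]1=[CH:7][S:3][C@H:6]1c1ccc([N+](=O)[O-])cc1`, has its group joined to C6 through a ring carbon. Everything else is identical: a methyl group on C4, one hydrogen on C7, and S3 linking C7 to C6. Both molecules hold a four-membered ring with one sulfur atom.

Now read the step as drawn for the isopropoxy member, and the same labels serve for the other: `CC(C)O[C@@H:6]1[C:4](C)=[CH:7][S:3]1>>CC(C)O/[CH:6]=[C:4](\C)[CH:7]=[S:3]`. S3-C6 breaks and the ring opens. S3-C7 rises to a double bond, C4-C6 rises to a double bond, and C7-C4 drops to a single bond. The varied group therefore sits directly on an atom that loses a bond.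

That leaves some open questions. How high is the barrier in each member? What does each transition state look like around the breaking bond? Where does each step end?

Take the barrier first. For all the energies here, the level is ωB97M-V/def2-TZVP//B3LYP-D3(BJ)/def2-SVP in the gas phase, the energies are given in electronic energy and a barrier is counted from the reactant at its lowest located minimum, unless something else is named. In the calculation, from the isopropoxy member to the 4-nitrophenyl member the barrier in electronic energy above the reactant at its lowest located minimum at ωB97M-V/def2-TZVP//B3LYP-D3(BJ)/def2-SVP in the gas phase goes up by 13.6 kcal/mol, from 14.4 kcal/mol to 28.0 kcal/mol.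

Next, the transition states. The bond to inspect is S3-C6, the one bond that breaks, with the varied group on its C6 end. How long is it at each saddle point? In the optimised structures, S3-C6 at the transition state of the isopropoxy member, 2.47 Å, is shorter than that bond at the transition state of the 4-nitrophenyl member, 2.51 Å.

How far has that bond come? Here the bond orders are of Wiberg's kind, in the IAO basis, at B3LYP-D3(BJ)/def2-SVP. Setting the two members side by side, the share of its change in bond order that S3-C6 has made at the transition state of the isopropoxy member, 52%, and that at the transition state of the 4-nitrophenyl member, 53%, are about the same. On the path as a whole, the transition state is central in both members.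

Then the ends of the step. The isopropoxy member opens to `C/C(C=S)=C\OC(C)C`, and the 4-nitrophenyl member opens to `C/C(C=S)=C\c1ccc([N+](=O)[O-])cc1`. For these two open chains, the reaction energy in electronic energy between the reactant and the product, each at its lowest located minimum at ωB97M-V/def2-TZVP//B3LYP-D3(BJ)/def2-SVP in the gas phase for the isopropoxy member, -9.6 kcal/mol, is lower than that for the 4-nitrophenyl member, -2.1 kcal/mol.

Last, beside those two barriers, set this pair: the barrier in electronic energy above the reactant at its lowest located minimum at B3LYP-D3(BJ)/def2-SVP in the gas phase for the 4-nitrophenyl member, 20.0 kcal/mol, is higher than that for the isopropoxy member, 8.8 kcal/mol.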